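`CC(=O)Oc1cccc([C:5]#[N+:9][S-:7])c1.[CH:1]#[CH:8]`

A benzene ring sits directly on C5 of the nitrile sulfide, and an acetate ester group sits on that benzene ring, meta to C5, in the reaction as drawn: `CC(=O)Oc1cccc([C:5]#[N+:9][S-:7])c1.[CH:1]#[CH:8]>>CC(=O)Oc1cccc(-[c:5]2[n:9][s:7][cH:8][cH:1]2)c1`. The step drawn here, read from left to right, is a 1,3-dipolar cycloaddition of a nitrile sulfide to an alkyne. The left side holds two molecules. The first is the aryl nitrile sulfide, a three-atom unit running from C5 through N9 to S7, with a formal plus charge on N9 and a formal minus charge on S7. S7, at the open end of that unit, carries no group. The second molecule is acetylene, with one hydrogen on C1 and one on C8; nothing else sits on either carbon, and the labels alone tell the two apart. The right side holds one molecule, an isothiazole: a five-membered ring of three carbons, one nitrogen and one sulfur, with the aryl group attached. Two new bonds join the two molecules. C5-C1 forms between the aryl-bearing carbon of the nitrile sulfide and one acetylene carbon, and S7-C8 forms between the sulfur and the other acetylene carbon. C5-N9 is drawn triple on the left and drops to a double bond on the right. C1-C8 is also drawn triple on the left and drops to a double bond on the right. The formal charges on N9 and S7 are gone from the drawing of the product. The class is one in which two molecules become one; for both reaction energies the reactant side's energy is taken off the product side's: a difference between the separate, relaxed molecules of the two sides; energies, geometries and harmonic frequencies alike come from B3LYP-D3(BJ)/def2-SVP, gas phase; each species counts as an ideal gas at 1 atm, 298.15 K. In electronic energy the reaction energy is -83.5 kcal/mol, in free energy -67.2 kcal/mol: this step's correction comes to +16.3 kcal/mol. The entropy term alone comes to +13.0 kcal/mol: the product is one molecule where two moved and turned freely, and that motion is now vibration; the remaining +3.3 kcal/mol of the correction comes from zero-point energy and thermal enthalpy. Taking every class together, over 22,021 computed steps in which two molecules become one, none larger than 28 non-hydrogen atoms, the corrections have their median at +18.1 kcal/mol; +16.1 kcal/mol to +19.7 kcal/mol holds four in five; without a class to go by, the estimate is the electronic reaction energy plus 18.1 kcal/mol, give or take 2.0 kcal/mol. The margin is too narrow for some kinds of joining, though, whose correction is only about 15 kcal/mol. The 396 steps counted for this class have their median correction at +17.4 kcal/mol, and four in five of the corrections lie between +15.9 kcal/mol and +19.4 kcal/mol; the step told here stands inside that range. To estimate the reaction energy in free energy of a further step of this class, add 17.4 kcal/mol to its electronic reaction energy and allow 2.0 kcal/mol, that range's farthest reach from its median; the two margins come from how far the corrections scatter; the error of the level itself is in neither. Here the rule by the count of molecules yields -65.4 kcal/mol and the calculation -67.2 kcal/mol: a gap of 1.8 kcal/mol, inside that rule's margin of 2.0 kcal/mol. By the class's median, -83.5 kcal/mol plus 17.4 kcal/mol, the estimate for this step is -66.1 kcal/mol: a gap of 1.1 kcal/mol to the computed -67.2 kcal/mol, inside the class's margin of 2.0 kcal/mol; the nearer estimate is the class's.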